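What could the forecaster see, and what was hidden from it? It had the open chain `[H]/[N:7]=[C:5](O)\[CH:8]=[N:6]/C` and the ring `C[n:6]1[nH:7][c:5](O)[cH:8]1`, the level of theory, the medium and the questions asked. It had no energy, no length and no bond order from any calculation.

The drawn structures already say a good deal. N7 carries a hydrogen and is doubly bonded to C5, which bears the hydroxy group. C5 is joined to C8, and C8 is doubly bonded to N6, which bears the methyl group. In the product N6 and N7 are joined, so a ring of four atoms closes. N6-N7 is the one new bond.

How did the reasoning go from there? The forecaster reasoned that the chain would fold until its two terminal nitrogen atoms bond while the double bonds redistribute. It thought that the closed form would give up the conjugation of the chain. It also argued that two nitrogen lone pairs side by side should weaken the new bond. The forecaster judged that the hydroxy group would stabilise the open form over the ring. From all this it expected a strongly endothermic step, and it inferred that the transition state would be late. The barrier, the forecaster reasoned, should exceed that of the parent hydrocarbon closure, and lone-pair repulsion would push it up further. The forming bond was expected to be fairly short at the saddle point, not much beyond its final single-bond value.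

What has to be known first is the geometry at the top of the path. The reacting atoms form a ring of four atoms there, and the optimised saddle point has N6-N7 at 2.06 Å at the transition state. On that distance, the forecast of 1.85 Å for N6-N7 came out 0.21 Å too short. For reference, the closed ring shows N6-N7 at 1.48 Å at the product end of the path.

How far has the bonding come at that point? A definition is needed: by bond order is meant the Wiberg bond order in the IAO basis, by charge the IAO charge, at B3LYP-D3(BJ)/def2-SVP. The new contact carries a bond order of 0.62 for N6-N7 at the transition state, and N6-N7 stands at 62% of its change in bond order. Around the ring stand a bond order of 1.27 for C5-N7, a bond order of 1.50 for C5-C8 and a bond order of 1.28 for C8-N6. Regarding the number of stages, the path has a single stage. The blind forecast that the transition state would be late holds: the transition state is late.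

How high is the climb, and where does the path end? A convention comes before any energy: what follows is electronic energy at ωB97M-V/def2-TZVP on geometries from B3LYP-D3(BJ)/def2-SVP in the gas phase wherever nothing else is named, with each barrier counted from the minimum at the reactant end of the path. Between chain and ring the calculation finds a reaction energy of 40.5 kcal/mol in electronic energy between the minima at the two ends of the path at ωB97M-V/def2-TZVP//B3LYP-D3(BJ)/def2-SVP in the gas phase. Does the choice of functional matter for the height? With the saddle point and the minima on both sides kept as optimised at B3LYP-D3(BJ)/def2-SVP, the barrier in electronic energy above the minimum at the reactant end of the path in the gas phase comes to 75.9 kcal/mol at B3LYP-D3(BJ)/def2-SVP, 80.1 kcal/mol at M06-2X/def2-TZVP and 78.0 kcal/mol at ωB97M-V/def2-TZVP. As to the height of the saddle point, the blind forecast of 50.0 kcal/mol for the barrier in electronic energy above the minimum at the reactant end of the path at ωB97M-V/def2-TZVP//B3LYP-D3(BJ)/def2-SVP in the gas phase came out 28.0 kcal/mol too low.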